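`C[CH2:4][CH2:7][O:5][CH:1]=[O:2]`

Six atoms make up the ring in which the bonds change at the saddle point, namely H4, O2, C1, O5, C7 and C4, and you can find each of them in the reaction as drawn: `C[CH2:4][CH2:7][O:5][CH:1]=[O:2]>>C[CH:4]=[CH2:7].[O:5]=[CH:1][OH:2]`. As drawn, from left to right, this step is an ester pyrolysis (syn elimination of an acid from a carboxylic or carbonic ester).

What do you start from? The molecule `C[CH2:4][CH2:7][O:5][CH:1]=[O:2]` is propyl formate, so let us read it from the ester end. C1 is the formyl carbon: it carries one hydrogen, a double bond to O2 and a single bond to O5. O5 is the ester oxygen, and it links C1 to C7. C7 is a methylene carbon with two hydrogens, and it is bonded to C4. C4 is the middle carbon of the propyl chain: it carries a methyl group, H4 and one further hydrogen. What else sits on the reacting atoms? Nothing else: that methyl group is the one carbon substituent, and O2 and O5 carry no hydrogen in the ester.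

Which bonds are lost? Two bonds break in this step, H4-C4 and C7-O5, and both of them touch the propyl chain. Where does H4 end up? It is bonded to O2, the carbonyl oxygen of the ester, and H4-O2 is the one new bond drawn between two atoms that were apart.

Now take the two products. In propene, `[CH2:7]=[CH:4]C`, C4-C7 rises to a double bond, and C4 bears the methyl group and one hydrogen. In formic acid, `[O:5]=[CH:1][OH:2]`, O5-C1 rises to a double bond and C1-O2 drops to a single bond, and O2 now bears the former H4.

B3LYP-D3(BJ)/def2-SVP for energies, geometries and harmonic frequencies alike, an ideal gas at 298.15 K and 1 atm; in this class one molecule passes through the saddle point, and barriers count from the reactant at its lowest located minimum. Added here are the changes in zero-point energy and thermal enthalpy and the entropy term, which is minus the temperature times the change in entropy. This reaction's barrier: 49.8 kcal/mol in electronic energy, 44.7 kcal/mol in free energy; the correction is -5.1 kcal/mol. By itself the entropy term is -0.2 kcal/mol: on one molecule's way to the saddle point, translation and nearly all rotation stay as they were. 208 reactions of the class are counted: their median correction is -4.8 kcal/mol, and four of five run from -5.8 kcal/mol to -3.8 kcal/mol; here it lies inside that range. Taking 4.8 kcal/mol off the electronic barrier of each of these reactions gave the one in free energy to within 1.0 kcal/mol in at least four cases in five: the margin to keep. For this reaction the median correction gives 45.0 kcal/mol, the computed barrier 44.7 kcal/mol: a gap of 0.3 kcal/mol, inside the margin.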